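As drawn in `C[S@:4]([CH2:1][C:6](Cl)=[CH2:5])=[N:8]C(=O)c1ccccc1Cl>>C[S:4][N:8](C(=O)c1ccccc1Cl)[CH2:5][C:6](Cl)=[CH2:1]`, S4 bears a methyl group and the allylic methylene carbon C1, and a double bond joins it to N8. N8 carries an ortho-chlorobenzoyl group through its carbonyl carbon, and the aromatic ring of that group holds a chlorine atom on the carbon adjacent to the one bearing the carbonyl group. C1 is joined to C6, a vinylic carbon that bears a chlorine atom, and C6 is double-bonded to C5, the terminal methylene carbon. S4 is drawn as a stereocentre in the reactant.

The step drawn here, read from left to right, is a [2,3] rearrangement of an allyl sulfilimine to an N-allyl sulfenamide.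

C1 and C5 are the two ends of the three-carbon allyl unit, with C6 between them, and S4 and N8 are the two atoms of the sulfur-nitrogen unit. The C1-S4 bond breaks, and the new C5-N8 bond joins the nitrogen to the methylene carbon that bore no bond to sulfur in the reactant. C5-C6 drops to a single bond and C6-C1 rises to a double bond. In the product, N8 bears the acyl group, S4 and C5, all through single bonds, S4 is a divalent sulfur with its methyl group and N8 as its only neighbours, and C1 is the new terminal methylene carbon.

Gas phase, electronic energies, barriers from the reactant at its lowest located minimum; the geometries come from B3LYP-D3(BJ)/def2-SVP. At B3LYP-D3(BJ)/def2-SVP this step's barrier is 10.3 kcal/mol, at ωB97M-V/def2-TZVP 22.0 kcal/mol: a move by +11.7 kcal/mol. Eight of ten of the 70 steps of its class computed alike show a move between +9.0 kcal/mol and +12.0 kcal/mol, with a median of +10.6 kcal/mol: this step lies inside that span. For a next step of this class computed alike, add the class's median to its barrier at B3LYP-D3(BJ)/def2-SVP and allow 1.6 kcal/mol either way for the barrier at ωB97M-V/def2-TZVP: in the class itself that held for eight of ten or more of the steps. This step's own barriers, 10.3 kcal/mol at B3LYP-D3(BJ)/def2-SVP and 22.0 kcal/mol at ωB97M-V/def2-TZVP, differ by 11.7 kcal/mol; the sum comes to 20.9 kcal/mol with the median, 1.1 kcal/mol away: within the allowance. The 70 steps counted do not include this step.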